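What happens to the atoms in `C[C:2]#[N+:1][CH2-:7].C[C:8](CC#N)=[CH2:4]>>C[C:2]1=[N:1][CH2:7][CH2:4][C@@:8]1(C)CC#N`, and how high is the barrier of this step?

Start with the groups on the reacting atoms. In `[CH2-:7][N+:1]#[C:2]C`, C2 carries a methyl group and is triply bonded to N1. N1 bears the formal positive charge and is bonded to the methylene carbon C7, which bears the formal negative charge. In `[CH2:4]=[C:8](C)CC#N`, C8 carries a methyl group and a cyanomethyl group, and it is double bonded to C4, a methylene end with two hydrogens. The step drawn here, read from left to right, is a 1,3-dipolar cycloaddition of a nitrile ylide to an alkene.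

Two bonds form: C2-C8 forms between the methyl-bearing carbon of the ylide and the disubstituted alkene carbon, and C7-C4 forms between the two methylene carbons. C8-C4 drops to a single bond. What is new in `C[C:2]1=[N:1][CH2:7][CH2:4][C@@:8]1(C)CC#N` is a five-membered ring containing one nitrogen and a carbon-nitrogen double bond between C2 and N1. C2 now bears its methyl group, C8 and the double bond to N1, and the formal charges are gone. C8 is now a stereocentre bearing a methyl group, a cyanomethyl group, C2 and C4.

Counted from the separated molecules: electronic energies, gas phase, geometries from B3LYP-D3(BJ)/def2-SVP throughout. This step's barrier is 5.8 kcal/mol at M06-2X/def2-TZVP and 5.5 kcal/mol at ωB97M-V/def2-TZVP: it moves by -0.3 kcal/mol. Computed alike, 250 steps of its class show a median move of -0.2 kcal/mol; the middle eight tenths reach from -0.5 kcal/mol to +0.1 kcal/mol: this step lies inside that span. The class's median move is small, -0.2 kcal/mol, so it is the allowance that counts; on a next step computed alike the M06-2X/def2-TZVP barrier and the class's median together estimate the barrier that ωB97M-V/def2-TZVP would give, allowance 0.3 kcal/mol: of the steps counted, eight of ten or more bear that out. With nothing added this step's barriers at M06-2X/def2-TZVP and at ωB97M-V/def2-TZVP lie 0.3 kcal/mol apart; the sum comes to 5.6 kcal/mol with the median, 0.1 kcal/mol away: within the allowance. This step is one of the 250 steps counted.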